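Start with the drawing: `O=c1o[cH:5][cH:8][cH:4][cH:9]1.CC(C)/[CH:6]=[CH:2]/[N+](=O)[O-]>>CC(C)[C@@H:6]1[C@@H:5]2OC(=O)[C@@H:9]([CH:4]=[CH:8]2)[C@H:2]1[N+](=O)[O-]`. On the left, the ring has a carbonyl carbon and a ring oxygen side by side. C5 stands next to that oxygen, C9 stands next to the carbonyl carbon, and C8 and C4 lie between them. The alkene carries one group at each end: C6 bears an isopropyl group and C2 bears a nitro group. On the right, C5-C6 and C9-C2 are new bonds, and the ring oxygen and carbonyl carbon now form a bridge between C5 and C9. C4-C8 rises to a double bond, while C8-C5, C9-C4 and C2-C6 each drop to a single bond.

The step drawn here, read from left to right, is a Diels-Alder reaction of a 2-pyrone with an alkene.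

The forecaster reasoned that the pyrone would pay for the barrier by giving up its delocalization and planarity. It thought the nitro group would make the alkene the electron-poor partner. The forecaster judged the alkene moderately activated. The isopropyl group on C6 should raise the barrier somewhat. The forecaster reasoned that two new single bonds in place of two pi bonds would release energy, and that the pyrone's lost delocalization and the bicyclic product would temper the release. It expected a moderately exothermic step as a result.

What does "the barrier" mean, though? One saddle point can carry several honest figures, so a chemist planning a reaction should know which one is being quoted.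

To put numbers on this, what follows is electronic energy at ωB97M-V/def2-TZVP on geometries from B3LYP-D3(BJ)/def2-SVP in the gas phase wherever nothing else is named, with each barrier counted from the separated molecules. In those terms the saddle point sits at a barrier of 19.4 kcal/mol in electronic energy above the separated molecules at ωB97M-V/def2-TZVP//B3LYP-D3(BJ)/def2-SVP in the gas phase. The blind forecast of 22.0 kcal/mol for the barrier in electronic energy above the separated molecules at ωB97M-V/def2-TZVP//B3LYP-D3(BJ)/def2-SVP in the gas phase was 2.6 kcal/mol too high.

Now go through the kinds of energy, one at a time. Zero-point energy comes in with a barrier of 20.8 kcal/mol in electronic energy with zero-point energy above the separated molecules at ωB97M-V/def2-TZVP//B3LYP-D3(BJ)/def2-SVP in the gas phase. Enthalpy stands at a barrier of 20.1 kcal/mol in enthalpy above the separated molecules at ωB97M-V/def2-TZVP//B3LYP-D3(BJ)/def2-SVP in the gas phase. Free energy comes next, with a barrier of 34.9 kcal/mol in free energy (harmonic, 1 atm) above the separated molecules at ωB97M-V/def2-TZVP//B3LYP-D3(BJ)/def2-SVP in the gas phase.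

The treatment of low modes after Grimme gives each vibration an entropy between that of a harmonic oscillator and that of a free rotor, closer to the rotor the softer the vibration, while zero-point energy and enthalpy stay harmonic. That treatment gives a barrier of 35.4 kcal/mol in free energy (low modes after Grimme, 1 atm) above the separated molecules at ωB97M-V/def2-TZVP//B3LYP-D3(BJ)/def2-SVP in the gas phase. Changing the standard state gives a barrier of 33.0 kcal/mol in free energy (harmonic, 1 M) above the separated molecules at ωB97M-V/def2-TZVP//B3LYP-D3(BJ)/def2-SVP in the gas phase. The same change, with low modes treated after Grimme, gives a barrier of 33.5 kcal/mol in free energy (low modes after Grimme, 1 M) above the separated molecules at ωB97M-V/def2-TZVP//B3LYP-D3(BJ)/def2-SVP in the gas phase.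

Next, hold the structures fixed and swap the method. Keeping the structures of the saddle point and of the minima on both sides as B3LYP-D3(BJ)/def2-SVP gave them, the barrier in electronic energy above the separated molecules in the gas phase is 14.8 kcal/mol at B3LYP-D3(BJ)/def2-SVP, 14.6 kcal/mol at B3LYP-D3(BJ)/6-31G(d), 11.9 kcal/mol at PBE0-D3(BJ)/def2-SVP, 16.1 kcal/mol at PBE0-D3(BJ)/def2-TZVP and 19.4 kcal/mol at ωB97M-V/def2-TZVP. Each of these can be set against the level that made the geometries. First, set against B3LYP-D3(BJ)/def2-SVP, B3LYP-D3(BJ)/6-31G(d)//B3LYP-D3(BJ)/def2-SVP moves the barrier, counted from the separated molecules, by 0.2 kcal/mol, which counts as about the same, both in electronic energy in the gas phase. Next, set against B3LYP-D3(BJ)/def2-SVP, PBE0-D3(BJ)/def2-SVP//B3LYP-D3(BJ)/def2-SVP lowers the barrier, counted from the separated molecules, by 2.9 kcal/mol, both in electronic energy in the gas phase. Last, set against B3LYP-D3(BJ)/def2-SVP, PBE0-D3(BJ)/def2-TZVP//B3LYP-D3(BJ)/def2-SVP raises the barrier, counted from the separated molecules, by 1.3 kcal/mol, both in electronic energy in the gas phase.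

Where does the step lead? The geometry's own level gives a -13.8 kcal/mol reaction energy in electronic energy between the minima at the two ends of the path at B3LYP-D3(BJ)/def2-SVP in the gas phase. The path ends with a -21.6 kcal/mol reaction energy in electronic energy between the minima at the two ends of the path at ωB97M-V/def2-TZVP//B3LYP-D3(BJ)/def2-SVP in the gas phase. The separate molecules show a -29.8 kcal/mol reaction energy in electronic energy between the separate, relaxed molecules of the two sides at ωB97M-V/def2-TZVP//B3LYP-D3(BJ)/def2-SVP in the gas phase. The blind forecast of -16.0 kcal/mol for the reaction energy in electronic energy between the separate, relaxed molecules of the two sides at ωB97M-V/def2-TZVP//B3LYP-D3(BJ)/def2-SVP in the gas phase was 13.8 kcal/mol too high.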